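Which bonds have to be made and which broken, and between which labelled atoms, in `CO/[C:8](=[N:2]\C)[N-:4][N+:9]#[C:6]c1cccc([N+](=O)[O-])c1>>CO[c:8]1[n:2](C)[c:6](-c2cccc([N+](=O)[O-])c2)[n:9][n:4]1`?

The step drawn here, read from left to right, is a ring closure of an N-imidoyl nitrile imine to a 4H-1,2,4-triazole.

How many bonds are new, and how many are gone? One bond has to be made, C6-N2. None has to be broken: every pair of atoms joined in the reactant is still joined in the product. All the other changes in the drawing are changes of bond order between atoms that stay bonded.

What stands on the left? One open-chain molecule, neutral overall, with a formal negative charge on N4 and a formal positive charge on N9. Its backbone is the five-atom chain N2, C8, N4, N9, C6. At one end of that chain, N2 has a double bond to C8. At the other end, C6 has a triple bond to N9.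

What stands on the right? One molecule again, now a ring of five atoms, closed by the new bond C6-N2 between the two ends of the chain. N4 and N9 carry no formal charge in it. Written with localised bonds, the ring has C8-N2 as a single bond and N4-C8 as a double bond, and C6-N9 is a double bond in place of the triple bond.

What sits on the atoms of the new ring? A methyl group stands on N2, a methoxy group on C8, and a meta-nitrophenyl group on C6.

Both reaction energies are differences between the reactant and the product, each at its lowest located minimum, product side less reactant side; the class is one in which one molecule becomes another; energies, geometries and harmonic frequencies alike come from B3LYP-D3(BJ)/def2-SVP, gas phase.

This step has an electronic reaction energy of -53.1 kcal/mol; with zero-point energy it stands at -50.5 kcal/mol: a correction of +2.6 kcal/mol.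

The correction is a change in zero-point energy, the energy that every vibration keeps even at absolute zero: as many molecules leave as entered, and what changes is how stiff the vibrations are.

Over all 17,607 computed steps in which one molecule becomes another, whatever their class, none larger than 26 non-hydrogen atoms, the corrections have their median at 0.0 kcal/mol; -0.9 kcal/mol to +1.9 kcal/mol holds four in five; without a class to go by, the rule by the count of molecules gives the estimate: the electronic reaction energy itself, with a margin of 1.9 kcal/mol.

The 65 steps counted for this class have their median correction at +2.4 kcal/mol, and four in five of the corrections lie between +2.1 kcal/mol and +2.7 kcal/mol; the step told here stands inside that range.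

The reaction energy with zero-point energy of a further step of this class is estimated as its electronic reaction energy plus 2.4 kcal/mol, the margin being 0.3 kcal/mol, that range's farthest reach from its median, which covers at least four in five of the counted steps; the two margins come from how far the corrections scatter; the error of the level itself is in neither.

On this step the rule by the count of molecules adds nothing: -53.1 kcal/mol against -50.5 kcal/mol computed, 2.6 kcal/mol apart, outside the count's margin of 1.9 kcal/mol.

With the class known, -53.1 kcal/mol plus 2.4 kcal/mol comes to -50.7 kcal/mol, which leaves 0.2 kcal/mol to the computed -50.5 kcal/mol, inside the class's margin of 0.3 kcal/mol; the nearer estimate is the class's. On the same geometries the more reliable ωB97M-V/def2-TZVP gives this step an electronic reaction energy of -60.6 kcal/mol.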